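The forecaster could see the two structures, which bonds change, the level and the medium, and it could see no computed number. Partner A is `C[C:5](=O)[OH:3]`, which bears O3 and C5, and partner B is `[N:6]#[C:9]N`, which bears N6 and C9. In partner A, C5 is the carbonyl carbon, O3 is the hydroxyl oxygen, and a methyl group stands on C5. In partner B, C9 and N6 are joined by the triple bond, and C9 carries the amino group. In this step C5-C9 forms, O3-N6 forms and C5-O3 breaks, while C9-N6 goes from the triple bond as drawn to a double bond. The hydroxyl group moves from C5 to N6, and the reacting atoms C5, C9, N6 and O3 form a ring of four atoms at the transition state.

The forecaster reasoned that a four-centre shift like this would be awkward for the orbitals and that nothing here would offer relief. It expected the amino group to make C9 less electrophilic by donation, which would hurt the formation of C5-C9. It judged O3 a poor nucleophile toward N6 while O3 was still held by C5. The forecaster concluded that the step would be a difficult one. The forecaster reasoned that bond making and bond breaking would have to run together in a cyclic array, so the transition state should be central. C5-O3 should be stretched at that point but not yet severed. The forecaster reasoned that O3-N6 should be somewhat shorter than that, since small atoms in a tight ring should sit close.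

First a word on the energies: unless something else is named, an energy here is an electronic energy at ωB97M-V/def2-TZVP on geometries from B3LYP-D3(BJ)/def2-SVP in the gas phase, and a barrier is counted from the separated molecules. The first question is what it costs to bend the two molecules into their transition-state shapes. The 50.2 kcal/mol of electronic energy to distort partner A, the 22.7 kcal/mol of electronic energy to distort partner B and the electronic interaction energy of 6.6 kcal/mol between them add up to the barrier of 79.5 kcal/mol in electronic energy above the separated molecules at B3LYP-D3(BJ)/def2-SVP in the gas phase. The height of the whole climb comes next. The barrier in electronic energy above the separated molecules in the gas phase, always with the saddle point and the minima on both sides as optimised at B3LYP-D3(BJ)/def2-SVP, comes to 79.5 kcal/mol at B3LYP-D3(BJ)/def2-SVP, 93.7 kcal/mol at M06-2X/def2-TZVP and 87.8 kcal/mol at ωB97M-V/def2-TZVP. The blind forecast of 52.0 kcal/mol for the barrier in electronic energy above the separated molecules at ωB97M-V/def2-TZVP//B3LYP-D3(BJ)/def2-SVP in the gas phase came out 35.8 kcal/mol too low.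

With the height settled, look at the saddle point itself. It has a single imaginary frequency of 608i cm-1, and the path runs in one stage. The bond being broken has a C5-O3 distance of 1.35 Å at the reactant end of the path and a C5-O3 distance of 1.65 Å at the transition state. The forecast of 1.95 Å for C5-O3 came out 0.30 Å too long. On the bond to nitrogen, the optimised structure has an O3-N6 distance of 1.95 Å, against an O3-N6 distance of 1.39 Å at the product end of the path. The blind forecast of 1.80 Å for O3-N6 at the transition state came out 0.15 Å too short, which counts as a hit. But the guess that O3-N6 would be shorter than C5-O3 at the transition state does not hold. The carbon-carbon bond shows a C5-C9 distance of 1.65 Å, against a C5-C9 distance of 1.53 Å at the product end of the path.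

Bond orders and charges complete the view of the saddle point. Bond orders are Wiberg bond orders in the IAO basis and charges are IAO charges, at B3LYP-D3(BJ)/def2-SVP. Charge has moved between the partners: partner B has given up 0.14 e of charge at the transition state, and partner A has taken up 0.14 e of charge at the transition state. The gap from the HOMO of partner A to the LUMO of partner B at B3LYP-D3(BJ)/def2-SVP, 8.0 eV, is larger than the gap from the HOMO of partner B to the LUMO of partner A at B3LYP-D3(BJ)/def2-SVP, 7.6 eV. The bonds themselves carry a C5-C9 bond order of 0.67 at the transition state, an O3-N6 bond order of 0.45 and a C5-O3 bond order of 0.60. The old triple bond stands at a C9-N6 bond order of 1.89. Counted as progress, C5-C9 stands at 70% of its change in bond order, O3-N6 stands at 45% of its change in bond order and C5-O3 stands at 46% of its change in bond order. The three forming and breaking bonds have made 54% of their change in bond order on average. As for the position of the saddle point on the path, the blind forecast that the transition state would be central holds: the transition state is central.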